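We change one thing: the group on the ring carbon that carries sulfur is tert-butyl in one member and 4-methoxyphenyl in the other. We write the tert-butyl reaction as `CC(C)(C)C1([S@@H+:8][SiH2-:3])CC1>>CC(C)(C)C1([S:8][SiH3:3])CC1` and the 4-methoxyphenyl reaction as `COc1ccc(C2([S@H+:8][SiH2-:3])CC2)cc1>>COc1ccc(C2([S:8][SiH3:3])CC2)cc1`. In both, H8 moves from S8 to Si3: S8-H8 breaks and Si3-H8 forms, and the plus on sulfur and the minus on silicon are gone in the product.

Where does the varied group stand relative to all this? It is on neither of the atoms that gain or lose a bond. It stands on the carbon bonded to S8, and Si3 lies on the other side of S8. What does a swap at that position do to the barrier? Does H8 sit any differently between sulfur and silicon at the saddle point? And where does each member end up?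

Before any energy goes on the board, we fix our convention: unless something else is named, barriers are counted from the reactant at its lowest located minimum and given in electronic energy, in the gas phase, at ωB97M-V/def2-TZVP//B3LYP-D3(BJ)/def2-SVP. In the calculation, going from the tert-butyl member to the 4-methoxyphenyl member lowers the barrier in electronic energy above the reactant at its lowest located minimum at ωB97M-V/def2-TZVP//B3LYP-D3(BJ)/def2-SVP in the gas phase by 1.7 kcal/mol, from 21.8 kcal/mol to 20.1 kcal/mol.

Now we draw the two saddle points next to each other. By bond order is meant the Wiberg bond order in the IAO basis, by charge the IAO charge, at B3LYP-D3(BJ)/def2-SVP. The group stands one carbon away from S8. The bond to ask about next is S8-H8, then Si3-H8, then the charges on the three atoms that H8 moves between and with. Setting the two optimised structures side by side, the two members are about the same in the Si3-H8 distance, the S8-H8 distance, the charge on Si3, the charge on S8 and the charge on H8, all at the transition state.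

How evenly do the two bonds change within each member? At the transition state of the tert-butyl member, Si3-H8 and S8-H8 are about equally far along, and at the transition state of the 4-methoxyphenyl member, Si3-H8 and S8-H8 are about equally far along. On the path from reactant to product, the transition state is central in both members.

Where does the step end? Each product has a silyl group with three hydrogens on a neutral sulfur, `CC(C)(C)C1(S[SiH3])CC1` on one side of the board and `COc1ccc(C2(S[SiH3])CC2)cc1` on the other. For the whole step, the reaction energy in electronic energy between the reactant and the product, each at its lowest located minimum at ωB97M-V/def2-TZVP//B3LYP-D3(BJ)/def2-SVP in the gas phase for the 4-methoxyphenyl member, -44.8 kcal/mol, is lower than that for the tert-butyl member, -43.4 kcal/mol.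

Beside the first pair of barriers we now write a second: the barrier in electronic energy above the reactant at its lowest located minimum at B3LYP-D3(BJ)/def2-SVP in the gas phase for the 4-methoxyphenyl member, 15.9 kcal/mol, is lower than that for the tert-butyl member, 17.5 kcal/mol.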